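Student: For `CO[C:9]([CH:6]=[CH2:3])=[CH2:5].CC(=O)OC[CH:4]=[O:1]>>CO[C:9]1=[CH:6][CH2:3][C@@H:4](COC(C)=O)[O:1][CH2:5]1`, how much does the barrier differ from one level of theory to another?

Tutor: Start with the bonds. C3-C4 and C5-O1 are the two new bonds that form. Then C4-O1 drops to a single bond, C3-C6 drops to a single bond, C9-C5 drops to a single bond, and C6-C9 rises to a double bond. The partners are the diene `[CH2:3]=[CH:6][C:9](=[CH2:5])OC` and `CC(=O)OC[CH:4]=[O:1]`. The product `CO[C:9]1=[CH:6][CH2:3][C@@H:4](COC(C)=O)[O:1][CH2:5]1` is a six-membered ring with the methoxy group on C9 and the acetoxymethyl group on C4. The step drawn here, read from left to right, is a hetero-Diels-Alder reaction of a diene with a heterodienophile.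

The saddle point and the minima on both sides were optimised at B3LYP-D3(BJ)/def2-SVP, and every other level here is a single point on those geometries. At the saddle point the reacting atoms form a ring of six atoms, in the endo shape. How high is the barrier at the geometry's own level? And what does each other level do to it? What follows is electronic energy at B3LYP-D3(BJ)/def2-SVP in the gas phase, with each barrier counted from the separated molecules, wherever nothing else is named.

Take the shifts one level at a time. Going from B3LYP-D3(BJ)/def2-SVP to B3LYP/6-31G(d)//B3LYP-D3(BJ)/def2-SVP, in electronic energy in the gas phase, raises the barrier, counted from the separated molecules, by 6.3 kcal/mol. The dispersion term has a piece of the story to itself: at B3LYP-D3(BJ)/def2-SVP, in electronic energy, the D3(BJ) dispersion term lowers the barrier, counted from the separated molecules, by 7.9 kcal/mol. Next in the row, going from B3LYP-D3(BJ)/def2-SVP to M06-2X/def2-TZVP//B3LYP-D3(BJ)/def2-SVP, in electronic energy in the gas phase, raises the barrier, counted from the separated molecules, by 6.9 kcal/mol. The two remaining levels share one name and differ in basis set. With the first of them, going from B3LYP-D3(BJ)/def2-SVP to PBE0-D3(BJ)/def2-SVP//B3LYP-D3(BJ)/def2-SVP, in electronic energy in the gas phase, lowers the barrier, counted from the separated molecules, by 1.8 kcal/mol. With the second, going from B3LYP-D3(BJ)/def2-SVP to PBE0-D3(BJ)/def2-TZVP//B3LYP-D3(BJ)/def2-SVP, in electronic energy in the gas phase, moves the barrier, counted from the separated molecules, by 0.8 kcal/mol: the two values count as about the same.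

As for the barriers themselves, one set of structures, the saddle point and the minima on both sides as optimised at B3LYP-D3(BJ)/def2-SVP, gives a barrier in electronic energy above the separated molecules in the gas phase of 21.8 kcal/mol at B3LYP-D3(BJ)/def2-SVP, 28.1 kcal/mol at B3LYP/6-31G(d), 29.7 kcal/mol at B3LYP/def2-SVP, 28.7 kcal/mol at M06-2X/def2-TZVP, 20.0 kcal/mol at PBE0-D3(BJ)/def2-SVP and 22.6 kcal/mol at PBE0-D3(BJ)/def2-TZVP.

What about the two ends of the path, the separate molecules on each side? From these same structures, the calculation arrives at a reaction energy of -28.7 kcal/mol in electronic energy between the separate, relaxed molecules of the two sides at B3LYP-D3(BJ)/def2-SVP in the gas phase. Next stands a reaction energy of -21.8 kcal/mol in electronic energy between the separate, relaxed molecules of the two sides at B3LYP/6-31G(d)//B3LYP-D3(BJ)/def2-SVP in the gas phase. Beside it comes a reaction energy of -21.8 kcal/mol in electronic energy between the separate, relaxed molecules of the two sides at B3LYP/def2-SVP//B3LYP-D3(BJ)/def2-SVP in the gas phase. Then there is a reaction energy of -28.0 kcal/mol in electronic energy between the separate, relaxed molecules of the two sides at M06-2X/def2-TZVP//B3LYP-D3(BJ)/def2-SVP in the gas phase. The closing pair is a reaction energy of -37.0 kcal/mol in electronic energy between the separate, relaxed molecules of the two sides at PBE0-D3(BJ)/def2-SVP//B3LYP-D3(BJ)/def2-SVP in the gas phase and a reaction energy of -30.8 kcal/mol in electronic energy between the separate, relaxed molecules of the two sides at PBE0-D3(BJ)/def2-TZVP//B3LYP-D3(BJ)/def2-SVP in the gas phase.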